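Look at this step with me, and imagine a forecaster who had only the structures to go on, with no number from any calculation: `[CH:9]([CH2:10][O:12][c:8]1[c:2](c2cccc[c:1]2[cH:4][cH:7]1)/C=N/c1ccccc1C#N)=[CH2:3]>>N(/c1ccccc1C#N)=C\[C:2]1[C:8]([C@H:7]([CH2:3][CH:9]=[CH2:10])[CH:4]=[c:1]2ccccc=12)=[O:12]`. What would you think of first? The forecaster pictured one concerted event. Read left to right, the step is the Claisen rearrangement of an allyl aryl ether.

Where does the allyl group end up? In the product it stands on C7, one of the two ring carbons next to C8. The imine stands on C2, the other neighbour of C8. The forecaster thought this choice of site the unusual feature of the step. It reasoned that attack at C2 would leave the distal benzene ring intact. It reasoned that attack at C7 would force the ring-fusion bonds into an ortho-quinoid pattern. The forecaster concluded that both rings would lose their benzene-like character. The forecaster expected the product to lie well uphill of the ether, and it expected part of that cost to appear at the transition state. So it expected a barrier above that of a simple allyl aryl ether. It expected the imine and the cyanophenyl group to change this only slightly, since both seemed remote from the reacting atoms, a mistaken impression in the case of the imine, which stands on C2, right next to the reacting carbon C8.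

And the lengths? The forecaster reasoned that so costly a step should have a late transition state. It expected the carbon-oxygen bond C10-O12 to be more fully broken than in a simple allyl aryl ether. It expected C3-C7 to be somewhat tighter than in that simple case.

Now you can turn to the calculation. Behind both energies and geometries stands OrbMol v2, which is a neural network potential. Throughout, gas-phase electronic energy is meant, measured from the minimum on the reactant side, unless noted. For the step as a whole, the calculation reports a reaction energy of 18.9 kcal/mol, between the minima at either end.

How high is the climb? The step faces a 39.6 kcal/mol barrier. The blind forecast of 42.0 kcal/mol for the barrier ended up 2.4 kcal/mol too high. The path started from one initial conformer.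

Go back to the drawn structures before you look at the saddle point. In the reactant, O12 joins C8 to C10, and the double bond of the allyl chain lies between C3 and C9. In the product, C3-C7 is a new bond and C10-O12 is lost. There, O12-C8 rises to a double bond, C9-C10 rises to a double bond, and C3-C9 turns into a single bond.

What does the picture between these two look like? The bond orders are Wiberg's, taken from GFN2-xTB. In the allyl chain, the saddle point has a bond order of 1.54 for C9-C10 at the transition state and a bond order of 1.40 for C3-C9. Around C8, the same structure shows a bond order of 1.48 for O12-C8, a bond order of 1.12 for C8-C7 and a bond order of 1.18 for C8-C2. Further round the ring come a bond order of 1.32 for C7-C4 and a bond order of 1.41 for C4-C1. The two bonds that are drawn as forming and breaking carry a bond order of 0.38 for C3-C7 and a bond order of 0.25 for C10-O12.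

Now the distances, and you can take the ether bond next. The reactant has C10-O12 of length 1.44 Å in the path's first minimum. The computed saddle point shows C10-O12 of length 2.16 Å at the saddle. The forecast of 2.30 Å for C10-O12 lay 0.14 Å too long.

What about the new carbon-carbon bond? The product shows a C3-C7 distance of 1.57 Å at the path's end. The saddle point shows C3-C7 measuring 2.10 Å in the transition state. The forecast of 2.20 Å for C3-C7 lay 0.10 Å too long. The potential imitates ωB97M-V with def2-TZVPD. To agree with DFT on like steps, the energy of the saddle point was lowered by three tenths of a kcal/mol.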